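`C[C:2](C)=[C:5](N)/[N:4]=[CH:1]\N`

Four atoms carry all the change at the saddle point: C1, C2, C5 and N4, and there the reacting atoms form a ring of four atoms. The starting material is the open chain `C[C:2](C)=[C:5](N)/[N:4]=[CH:1]\N`. C2 bears two methyl groups and is doubly bonded to C5. C5 carries an amino group and is singly bonded to N4. N4 is in turn doubly bonded to C1, which holds a hydrogen and a second amino group.

To reach `C[C:2]1(C)[C:5](N)=[N:4][CH:1]1N`, the two ends of this chain have to meet. C2-C1 forms as the one new bond. C5-C2 drops to a single bond. C5-N4 rises to a double bond. C1-N4 drops to a single bond. Nothing breaks outright, and no atom leaves or arrives; the product is an isomer of the chain with the double bond moved to the other side of N4.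

For somebody who wants to know what such a closure costs, the structures leave several things open. How high is the barrier? How does the ring compare in energy with the chain? And how does the answer depend on the level chosen for the energy?

A word on conventions before any figure: energies are given in electronic energy at B3LYP-D3(BJ)/def2-SVP in the gas phase, unless something else is named, and a barrier is counted from the minimum at the reactant end of the path. The saddle point and the minima on both sides were optimised at B3LYP-D3(BJ)/def2-SVP, and every other level is a single point on those structures.

At the geometry's own level the closure has a barrier of 43.9 kcal/mol in electronic energy above the minimum at the reactant end of the path at B3LYP-D3(BJ)/def2-SVP in the gas phase. Between chain and ring there is a reaction energy in electronic energy between the minima at the two ends of the path at B3LYP-D3(BJ)/def2-SVP in the gas phase that comes to 10.2 kcal/mol.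

What does the dispersion term contribute? With it left out, the calculation returns a barrier of 43.8 kcal/mol in electronic energy above the minimum at the reactant end of the path at B3LYP/def2-SVP//B3LYP-D3(BJ)/def2-SVP in the gas phase. Put as a difference, at B3LYP-D3(BJ)/def2-SVP, in electronic energy, the D3(BJ) dispersion term moves the barrier, counted from the minimum at the reactant end of the path, by 0.1 kcal/mol, which counts as about the same.

Next come the two levels with the other basis set. One of them yields a barrier of 48.0 kcal/mol in electronic energy above the minimum at the reactant end of the path at M06-2X/def2-TZVP//B3LYP-D3(BJ)/def2-SVP in the gas phase. Against the starting level, in electronic energy in the gas phase, the change from B3LYP-D3(BJ)/def2-SVP to M06-2X/def2-TZVP//B3LYP-D3(BJ)/def2-SVP raises the barrier, counted from the minimum at the reactant end of the path, by 4.1 kcal/mol. For chain against ring it has a reaction energy in electronic energy between the minima at the two ends of the path at M06-2X/def2-TZVP//B3LYP-D3(BJ)/def2-SVP in the gas phase that comes to 8.1 kcal/mol.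

The remaining level assigns the closure a barrier of 45.7 kcal/mol in electronic energy above the minimum at the reactant end of the path at ωB97M-V/def2-TZVP//B3LYP-D3(BJ)/def2-SVP in the gas phase. Its ring and chain are separated by a reaction energy in electronic energy between the minima at the two ends of the path at ωB97M-V/def2-TZVP//B3LYP-D3(BJ)/def2-SVP in the gas phase that comes to 5.3 kcal/mol. As for the barrier, in electronic energy in the gas phase, the change from B3LYP-D3(BJ)/def2-SVP to ωB97M-V/def2-TZVP//B3LYP-D3(BJ)/def2-SVP raises the barrier, counted from the minimum at the reactant end of the path, by 1.8 kcal/mol.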